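In `C[C:3]1=[CH:7][C:1](=O)[C@@:4]1(C)Cc1ccccc1>>C/[C:3]([CH:7]=[C:1]=O)=[C:4](\C)Cc1ccccc1`, C1-C4 breaks, C1-C7 and C3-C4 each rise to a double bond, and C7-C3 drops to a single bond. The reactant is a four-membered carbon ring with a ketone and one double bond inside the ring. C1 is the carbonyl carbon, bonded to C7 and C4; C7 bears one hydrogen and is joined by the ring double bond to C3; C3 carries a methyl group and is bonded to C4. C4 is a saturated stereocentre with two groups of its own, a methyl group and a benzyl group, whose methylene carbon stands directly on C4 and carries a phenyl ring. The ring is gone in the open-chain product: C1 now ends the chain, double-bonded to C7 and to its oxygen, and C4 is an alkene carbon in a new stereogenic double bond, with C3 at its other end.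

The numbers of 31 reactions of our own computing, each, as drawn, an electrocyclic ring opening of a cyclobutenone to a vinylketene, stand together on a card (a summary in numbers, counted over reactions of one class) of this reaction's class; without exception they start from a cyclobutenone with one group or two groups at position 4 and a substituted alkyl group at position 3 or 4; for each the path counted is the one that forms the new stereogenic double bond in the (Z) form. All energies here are electronic, at ωB97M-V/def2-TZVP//B3LYP-D3(BJ)/def2-SVP in the gas phase, and a barrier is measured from the minimum at the reactant end of the path. 30.5 kcal/mol is the card's median barrier, and 24.9 kcal/mol to 32.5 kcal/mol holds eight of ten of its barriers. The card's test on itself: each member is left out in turn and given the median of the others; the mean absolute error is 3.1 kcal/mol, and 45% of the estimates lie within two kcal/mol. For this reaction the estimate, the median of the other members, is 29.9 kcal/mol. This reaction's calculated barrier is 31.7 kcal/mol. Among the card's barriers this one lies inside the span that holds eight of ten. The estimate missed by 1.8 kcal/mol, too low; that is smaller than the card's mean error of 3.1 kcal/mol. At the saddle point, C1-C4 measures 2.09 Å to 2.18 Å in eight of ten of the card's reactions, 2.12 Å by the card's estimate and 2.14 Å in the calculation.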